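Exam question: which numbers can be called the barrier of the step below, and how far apart do they lie?

Start from the structures as drawn: `C[Si](C)(C)/[C:2](=[C:3](\C)[N-:7][N+:9]#[C:6]C)[CH3:8]>>C[Si](C)(C)[C:2](/[C:3](C)=[N:7]\[N:9]=[CH:6]\C)=[CH2:8]`. In the reactant, C6 carries a methyl group and is triply bonded to N9, which bears the formal positive charge. N7, with the formal negative charge, links N9 to C3. C3 carries another methyl group and is doubly bonded to C2. C2 carries the trimethylsilyl group and the methyl group of C8, and H8 is one of the hydrogens of that methyl group. In the product, the former H8 is bonded to C6 and the formal charges are gone. So H8-C8 breaks and H8-C6 forms. C8-C2 rises to a double bond, C3-N7 rises to a double bond and C2-C3 drops to a single bond, while N9-C6 is drawn triple on the left and double on the right.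

The step drawn here, read from left to right, is a [1,6] shift of hydrogen from a methyl group, cis to the dipole on the far carbon of the vinyl group, to the nitrile carbon of an N-vinyl nitrile imine, giving an azine. This shift is one of two rival steps of this nitrile imine, and this calculation does not show it to beat the other, ring closure to a 4H-pyrazole.

Three things are open. How high is the saddle point above the reactant? How far does that height move with the kind of energy, the level of theory and the medium? How much energy lies between the two ends of the path?

Unless the sentence names something else, read every energy as electronic energy at ωB97M-V/def2-TZVP on geometries from B3LYP-D3(BJ)/def2-SVP in the gas phase and every barrier as measured from the reactant at its lowest located minimum. On that footing the step has a barrier that comes to 23.9 kcal/mol in electronic energy above the reactant at its lowest located minimum at ωB97M-V/def2-TZVP//B3LYP-D3(BJ)/def2-SVP in the gas phase.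

Zero-point energy is the next term, and the step then shows a barrier that comes to 21.3 kcal/mol in electronic energy with zero-point energy above the reactant at its lowest located minimum at ωB97M-V/def2-TZVP//B3LYP-D3(BJ)/def2-SVP in the gas phase. Moving to enthalpy, the calculation finds a barrier that comes to 20.3 kcal/mol in enthalpy above the reactant at its lowest located minimum at ωB97M-V/def2-TZVP//B3LYP-D3(BJ)/def2-SVP in the gas phase.

Next comes the quantity that transition-state theory ties to the rate constant, the work needed at constant temperature and pressure to take the reactant to the transition state. The harmonic treatment yields a barrier that comes to 23.0 kcal/mol in free energy (harmonic, 1 atm) above the reactant at its lowest located minimum at ωB97M-V/def2-TZVP//B3LYP-D3(BJ)/def2-SVP in the gas phase. The treatment of the low modes brings a barrier that comes to 22.4 kcal/mol in free energy (low modes after Grimme, 1 M) above the reactant at its lowest located minimum at ωB97M-V/def2-TZVP//B3LYP-D3(BJ)/def2-SVP in the gas phase.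

Now the level of theory, on unchanged geometries. On the geometries optimised at B3LYP-D3(BJ)/def2-SVP, the saddle point's and those of the minima on both sides, the barrier in electronic energy above the reactant at its lowest located minimum in the gas phase comes to 22.6 kcal/mol at B3LYP-D3(BJ)/def2-SVP, 25.9 kcal/mol at M06-2X/def2-TZVP, 21.8 kcal/mol at PBE0-D3(BJ)/def2-TZVP, 23.8 kcal/mol at ωB97X-D/def2-TZVP and 23.9 kcal/mol at ωB97M-V/def2-TZVP.

Last comes the medium. For the first solvent, at B3LYP-D3(BJ)/def2-SVP, in electronic energy, the SMD (solvation model based on density) continuum model of acetonitrile in place of the gas phase moves the barrier, counted from the reactant at its lowest located minimum, by 0.2 kcal/mol: the two values count as about the same. For the second solvent, at B3LYP-D3(BJ)/def2-SVP, in electronic energy, the SMD (solvation model based on density) continuum model of toluene in place of the gas phase moves the barrier, counted from the reactant at its lowest located minimum, by 0.6 kcal/mol: the two values count as about the same.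

Where the step leads remains. The path shows a reaction energy that comes to -27.5 kcal/mol in electronic energy between the minima at the two ends of the path at B3LYP-D3(BJ)/def2-SVP in the gas phase. The step has a reaction energy that comes to -34.1 kcal/mol in electronic energy between the minima at the two ends of the path at ωB97M-V/def2-TZVP//B3LYP-D3(BJ)/def2-SVP in the gas phase.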